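In `C[C:4]1=[CH:2][C:5](=O)[C@H:6]1c1cccnc1>>C/[C:4]([CH:2]=[C:5]=O)=[CH:6]\c1cccnc1`, the bond that has to break is C5-C6, and no bond has to form between atoms that start unbonded. Three bonds change order: C5-C2 rises to a double bond, C4-C6 rises to a double bond, and C2-C4 drops to a single bond. On the left, C2, C4, C5 and C6 make up a four-membered ring, with the carbonyl oxygen on C5, a methyl group on C4 and a pyridine ring on C6. On the right the ring is open: C5 ends the chain, doubly bonded to both C2 and its oxygen, while C4 still bears the methyl group and C6 still bears the pyridine ring. As drawn, from left to right, this step is an electrocyclic ring opening of a cyclobutenone to a vinylketene.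

The saddle point and the minima on both sides were optimised at B3LYP-D3(BJ)/def2-SVP, and each other level named below is a single point on those geometries. How high is the barrier of this step, and how far does the number differ from level to level? On which side of zero does the reaction energy lie at each level? The level is B3LYP-D3(BJ)/def2-SVP in the gas phase and the energies are given in electronic energy, unless something else is named; a barrier is counted from the minimum at the reactant end of the path.

The shifts come first, with the dispersion term taken on its own: at B3LYP-D3(BJ)/def2-SVP, in electronic energy, the D3(BJ) dispersion term moves the barrier, counted from the minimum at the reactant end of the path, by 0.1 kcal/mol, which counts as about the same. The next single point changes both method and basis set: going from B3LYP-D3(BJ)/def2-SVP to M06-2X/6-31G(d)//B3LYP-D3(BJ)/def2-SVP, in electronic energy in the gas phase, raises the barrier, counted from the minimum at the reactant end of the path, by 4.2 kcal/mol. Three levels then share one method and differ in basis set. Keeping the basis set of the geometry's own level, going from B3LYP-D3(BJ)/def2-SVP to ωB97X-D/def2-SVP//B3LYP-D3(BJ)/def2-SVP, in electronic energy in the gas phase, raises the barrier, counted from the minimum at the reactant end of the path, by 5.7 kcal/mol. Taking the triple-zeta basis set of that family, going from B3LYP-D3(BJ)/def2-SVP to ωB97X-D/def2-TZVP//B3LYP-D3(BJ)/def2-SVP, in electronic energy in the gas phase, raises the barrier, counted from the minimum at the reactant end of the path, by 4.3 kcal/mol. The third basis set comes from another family, and there going from B3LYP-D3(BJ)/def2-SVP to ωB97X-D/6-311+G(d,p)//B3LYP-D3(BJ)/def2-SVP, in electronic energy in the gas phase, raises the barrier, counted from the minimum at the reactant end of the path, by 4.9 kcal/mol.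

Now the barriers themselves, in the same order of levels. Standing first is a barrier in electronic energy above the minimum at the reactant end of the path at B3LYP-D3(BJ)/def2-SVP in the gas phase that comes to 20.6 kcal/mol. With the dispersion term gone, the calculation finds a barrier in electronic energy above the minimum at the reactant end of the path at B3LYP/def2-SVP//B3LYP-D3(BJ)/def2-SVP in the gas phase that comes to 20.7 kcal/mol. Next stands a barrier in electronic energy above the minimum at the reactant end of the path at M06-2X/6-31G(d)//B3LYP-D3(BJ)/def2-SVP in the gas phase that comes to 24.8 kcal/mol. For the shared method, the step has a barrier in electronic energy above the minimum at the reactant end of the path at ωB97X-D/def2-SVP//B3LYP-D3(BJ)/def2-SVP in the gas phase that comes to 26.4 kcal/mol. The triple-zeta basis set of that family yields a barrier in electronic energy above the minimum at the reactant end of the path at ωB97X-D/def2-TZVP//B3LYP-D3(BJ)/def2-SVP in the gas phase that comes to 25.0 kcal/mol. The basis set of the other family yields a barrier in electronic energy above the minimum at the reactant end of the path at ωB97X-D/6-311+G(d,p)//B3LYP-D3(BJ)/def2-SVP in the gas phase that comes to 25.6 kcal/mol.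

The two ends of the path come last, with the levels in the same order again. The step starts out with a reaction energy in electronic energy between the minima at the two ends of the path at B3LYP-D3(BJ)/def2-SVP in the gas phase that comes to -1.8 kcal/mol. With the dispersion term gone, the computed figure is a reaction energy in electronic energy between the minima at the two ends of the path at B3LYP/def2-SVP//B3LYP-D3(BJ)/def2-SVP in the gas phase that comes to -2.1 kcal/mol. Next stands a reaction energy in electronic energy between the minima at the two ends of the path at M06-2X/6-31G(d)//B3LYP-D3(BJ)/def2-SVP in the gas phase that comes to 0.6 kcal/mol. For the shared method, the step has a reaction energy in electronic energy between the minima at the two ends of the path at ωB97X-D/def2-SVP//B3LYP-D3(BJ)/def2-SVP in the gas phase that comes to 3.2 kcal/mol. The triple-zeta basis set of that family yields a reaction energy in electronic energy between the minima at the two ends of the path at ωB97X-D/def2-TZVP//B3LYP-D3(BJ)/def2-SVP in the gas phase that comes to 1.0 kcal/mol. The basis set of the other family yields a reaction energy in electronic energy between the minima at the two ends of the path at ωB97X-D/6-311+G(d,p)//B3LYP-D3(BJ)/def2-SVP in the gas phase that comes to 2.1 kcal/mol.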